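`C/[CH:5]=[C:6](\C)[C:4](=O)[CH3:9]`

Let us draw the ring in which the bonds change, because all four channels of this enone share its size: in each of them the reacting atoms form a ring of four atoms. The reactant is `C[C:4](=O)/[C:6](C)=[CH:5]/C`, with the carbonyl carbon C4 bonded to C6, and C6 doubly bonded to C5.

What differs is which fourth atom joins C4, C6 and C5. In channel 3, `C[C:4](=O)/[C:6](C)=[CH:5]/C>>C[CH:4]=O.C[C:5]#[C:6]C`, it is H5. C4-H5 forms, C5-H5 breaks, C4-C6 breaks, and we are left with two molecules, `CC=O` and `CC#CC`. In channel 4, `C[C:4](=[O:8])/[C:6](C)=[CH:5]/C>>C[C:4]1=[C:6](C)[C@H:5](C)[O:8]1`, it is the carbonyl oxygen O8. C5-O8 forms and nothing breaks; C6-C5 and C4-O8 each drop to a single bond, C4-C6 rises to a double bond, and the product `CC1=C(C)[C@H](C)O1` holds a drawn ring of four atoms. In channels 2 and 1 the fourth atom is the acetyl methyl carbon C9. In channel 2, `C/[CH:5]=[C:6](\C)[C:4](=O)[CH3:9]>>C[CH:5]1[C:4](=O)[C:6]1(C)[CH3:9]`, C9-C4 breaks, C9-C6 forms and C4-C5 forms, giving a cyclopropanone. In channel 1, `C/[CH:5]=[C:6](\C)[C:4](=O)[CH3:9]>>C[CH:5]([C:6](C)=[C:4]=O)[CH3:9]`, C9-C4 breaks and C9-C5 forms, and the product is the ketene `CC(=C=O)C(C)C`.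

So we have three questions on the board. How far have the bonds come at each saddle point? How evenly do they change? And how high is each barrier?

A word on our measures: the bond orders are of Wiberg's kind, in the IAO basis and the charges are IAO charges, at B3LYP-D3(BJ)/def2-SVP on the data set's geometries. For the hydrogen shift, the three forming and breaking bonds have made 59% of their change in bond order on average at the transition state of channel 3, and we find a synchronicity of 0.75 at the transition state of channel 3. On its individual bonds: at the transition state of channel 3, C5-H5 is further along than C4-C6, and at the transition state of channel 3, C4-C6 is less advanced than C4-H5.

Now the methyl shift that closes the three-membered ring. Here the three forming and breaking bonds have made 42% of their change in bond order on average at the transition state of channel 2, with a synchronicity of 0.72 at the transition state of channel 2. Among its three bonds, at the transition state of channel 2, C9-C4 is further along than C9-C6, and at the transition state of channel 2, C9-C6 is further along than C4-C5. The migrating methyl carbon carries -0.44 e on C9 at the transition state of channel 2.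

For the methyl shift to the ketene, the two forming and breaking bonds have made 49% of their change in bond order on average at the transition state of channel 1, and the calculation gives a synchronicity of 0.82 at the transition state of channel 1. The methyl carbon there has -0.53 e on C9 at the transition state of channel 1. In the ring closure through oxygen we read -0.46 e on O8 at the transition state of channel 4 and 0.10 e on C5. Where do the four saddle points stand between their two sides? We see that the transition state is central in all four channels.

Now we need energies, and the convention is this: energies are given in electronic energy at B3LYP-D3/TZVP in the gas phase, unless something else is named, and a barrier is counted from the reactant as the data set optimised it on its own. The energies are the RGD1 data set's own, at B3LYP-D3/TZVP; the set assigned each saddle point to its reaction with a trained classifier and reports no path followed from any of them at a DFT level; bond orders and charges are ours, at B3LYP-D3(BJ)/def2-SVP on the data set's geometries.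

The four barriers come out as follows, in rising order of the barrier in electronic energy at B3LYP-D3/TZVP in the gas phase (above the reactant as the data set optimised it on its own): channel 4, 50.2 kcal/mol; channel 1, 82.9 kcal/mol; channel 3, 91.8 kcal/mol; channel 2, 96.6 kcal/mol. The spread among them is a range of 46.4 kcal/mol between the smallest and the largest value of the barrier in electronic energy at B3LYP-D3/TZVP in the gas phase (above the reactant as the data set optimised it on its own) in the series.

Does the reaction energy go along with the barrier here? Among the four channels, in three of the five pairs that differ in both, the lower barrier in electronic energy at B3LYP-D3/TZVP in the gas phase goes with the lower reaction energy, in the other two with the higher: the two do not go one way together; in one further pair the barrier differs though the reaction energy does not. The reaction energies themselves stand on the board like this, in rising order of the reaction energy in electronic energy at B3LYP-D3/TZVP in the gas phase (between the molecules of the two sides, each as the data set optimised it on its own): channel 1, 9.3 kcal/mol; channel 4, 27.1 kcal/mol, and channel 2, 27.7 kcal/mol, about the same; channel 3, 39.1 kcal/mol.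

That leaves the verdict: channel 4 has the smallest barrier of the channels told here. Against its nearest rival, the barrier in electronic energy at B3LYP-D3/TZVP in the gas phase (above the reactant as the data set optimised it on its own) of channel 4 lies 32.7 kcal/mol below that of channel 1.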